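The step as drawn is `Br[C:7](COC/[CH:5]=[CH:9]/[CH:6]=[CH2:3])=[CH2:4]>>Br[C@:7]12COC[C@H:5]1[CH:9]=[CH:6][CH2:3][CH2:4]2`. Bromine sits on C7, which also carries a methylene group of the tether and is double-bonded to the methylene end C4. The oxygen atom of the tether stands between that group and a second methylene group, and this second group sits on C5. C5 carries one hydrogen and is double-bonded to C9, C9 is single-bonded to C6, and C6 is double-bonded to the methylene end C3.

Two bonds must form: C3-C4 joins the two methylene ends, and C5-C7 joins the carbon on the tether's one side to the carbon that bears bromine. C6-C9 rises to a double bond, while C3-C6, C9-C5 and C4-C7 each drop to a single bond. The product as drawn holds a six-membered ring of carbon atoms and a five-membered ring with the oxygen in it, and the two rings share one bond. As drawn, from left to right, this step is an intramolecular Diels-Alder reaction.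

Where do the structures come from? The saddle point and the minima on both sides were optimised at B3LYP-D3(BJ)/def2-SVP, and at the saddle point the ring fusion is cis. Every other level here is a single point on those structures. What follows is electronic energy at B3LYP-D3(BJ)/def2-SVP in the gas phase, with each barrier counted from the reactant at its lowest located minimum, wherever nothing else is named.

How high is the barrier at each level, and how far apart do the levels stand?

What does the dispersion term contribute? At B3LYP-D3(BJ)/def2-SVP, in electronic energy, the D3(BJ) dispersion term lowers the barrier, counted from the reactant at its lowest located minimum, by 7.3 kcal/mol.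

What does a change of functional do, with the basis set kept? With B3LYP-D3(BJ)/def2-SVP as the reference, ωB97X-D/def2-SVP//B3LYP-D3(BJ)/def2-SVP gives a barrier, counted from the reactant at its lowest located minimum, that is 4.2 kcal/mol higher, in electronic energy in the gas phase.

And a change of basis set, with the functional kept? With B3LYP-D3(BJ)/def2-SVP as the reference, B3LYP-D3(BJ)/6-31G(d)//B3LYP-D3(BJ)/def2-SVP gives a barrier, counted from the reactant at its lowest located minimum, that is 1.2 kcal/mol lower, in electronic energy in the gas phase.

Now the barriers themselves. The geometry's own level carries a barrier of 20.5 kcal/mol in electronic energy above the reactant at its lowest located minimum at B3LYP-D3(BJ)/def2-SVP in the gas phase. Next stands a barrier of 27.8 kcal/mol in electronic energy above the reactant at its lowest located minimum at B3LYP/def2-SVP//B3LYP-D3(BJ)/def2-SVP in the gas phase. The change of functional brings a barrier of 24.7 kcal/mol in electronic energy above the reactant at its lowest located minimum at ωB97X-D/def2-SVP//B3LYP-D3(BJ)/def2-SVP in the gas phase. The change of basis set brings a barrier of 19.3 kcal/mol in electronic energy above the reactant at its lowest located minimum at B3LYP-D3(BJ)/6-31G(d)//B3LYP-D3(BJ)/def2-SVP in the gas phase.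

What remains is the energy of the whole step, from the open chain to the two rings. The geometry's own level carries a reaction energy of -38.3 kcal/mol in electronic energy between the reactant and the product, each at its lowest located minimum at B3LYP-D3(BJ)/def2-SVP in the gas phase. Next stands a reaction energy of -32.2 kcal/mol in electronic energy between the reactant and the product, each at its lowest located minimum at B3LYP/def2-SVP//B3LYP-D3(BJ)/def2-SVP in the gas phase. The change of functional brings a reaction energy of -45.7 kcal/mol in electronic energy between the reactant and the product, each at its lowest located minimum at ωB97X-D/def2-SVP//B3LYP-D3(BJ)/def2-SVP in the gas phase. The change of basis set brings a reaction energy of -39.3 kcal/mol in electronic energy between the reactant and the product, each at its lowest located minimum at B3LYP-D3(BJ)/6-31G(d)//B3LYP-D3(BJ)/def2-SVP in the gas phase.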